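`Oc1ccc([C:2]([O:5][CH2:8][CH:6]=[CH2:9])=[CH2:1])cc1`

Start with the carbon that carries the oxygen. C2 holds three things: a phenyl ring with a hydroxyl group para to it, the oxygen O5, and a double bond to the terminal methylene C1, which makes this a vinyl ether. On the other side of O5 stands an allyl group: the methylene C8, then C6, which bears one hydrogen, then the terminal methylene C9, joined to C6 by a double bond. Written out as a chain, the reacting part runs C1, C2, O5, C8, C6, C9, with a double bond at each end and the oxygen in the middle.

The reaction as drawn is `Oc1ccc([C:2]([O:5][CH2:8][CH:6]=[CH2:9])=[CH2:1])cc1>>Oc1ccc([C:2](=[O:5])[CH2:1][CH2:9][CH:6]=[CH2:8])cc1`.

Read across the arrow, atom by atom. The phenyl ring stays on C2, and C2 is now a ketone carbon with O5 as its carbonyl oxygen. C1 is now a methylene joined to C9. The alkene stands at the end of the new chain, between C6 and C8. The allyl group has left the oxygen and reattached to carbon through its other end, and the product is an isomer of the reactant. No hydrogen moves, and no bond in the phenyl ring or to the hydroxyl group changes.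

One bond forms and one breaks: C1-C9 forms and O5-C8 breaks. C2-O5 rises to a double bond, and C1-C2 drops to a single bond. In the allyl part, C8-C6 rises to a double bond, and C6-C9 drops to a single bond. The two ends of the chain, C1 and C9, are the atoms that meet. At the transition state the reacting atoms form a ring of six atoms, and its shape in the calculation is a boat.

How high is the barrier for this rearrangement?

Energies are electronic, at B3LYP-D3(BJ)/def2-SVP; the barrier is counted from the minimum at the reactant end of the path; each number in a solvent rests on single points at the gas-phase geometries and is set against the gas phase; 0.5 kcal/mol or less counts as about the same. The calculation gives this step a barrier of 27.3 kcal/mol in the gas phase. In acetonitrile the conductor-like model lowers the barrier by 1.2 kcal/mol and SMD lowers it by 1.0 kcal/mol. In toluene the conductor-like model lowers the barrier by 0.6 kcal/mol and SMD lowers it by 0.7 kcal/mol. Of the two solvents in the conductor-like model, acetonitrile gives the lower barrier, by 0.6 kcal/mol. By charge is meant the IAO charge. The labelled atoms are the vinyl carbons C1 and C2, the ether oxygen O5 and the allyl carbons C8, C6 and C9, and at them C1-C9 forms, O5-C8 breaks, C2-O5 and C8-C6 rise to double bonds, and C1-C2 and C6-C9 drop to single bonds. Signs aside, the labelled atoms bear 0.14 e more charge at the transition state than at the reactant end of the path. Take 100 steps computed alike whose labelled atoms bear over 0.10 e more charge, signs aside, at the transition state: acetonitrile in the conductor-like model lowers the barrier in 64 of them, leaves it about the same in 20 and raises it in 16; this step is among the 64 with the lower barrier; in SMD acetonitrile lowers this step's barrier.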